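On the left of `CC[C:7]1=[CH:5][C@:6]2(C)[N:2]=[N:1][C@H:3]1[N:9]=[N:10]2>>CC[c:7]1[cH:3][n:1][n:2][c:6](C)[cH:5]1.[N:9]#[N:10]`, a methyl group sits on C6 and a hydrogen on C3; next to them, C5 carries a hydrogen and C7 an ethyl group.

The step drawn here, read from left to right, is a retro-Diels-Alder loss of dinitrogen from the bicyclic adduct of an azine and an alkyne.

What is the molecule on the left? It is bicyclic, with C3 and C6 as its bridgeheads. Three bridges of two atoms each join them: C7 and C5, N1 and N2, N9 and N10. Each bridge is drawn with a double bond between its two atoms.

What stands on the right? There are two molecules. One is dinitrogen, made of N9 and N10. The other is a pyridazine, a six-membered ring that runs through C3, C7, C5, C6, N2 and N1.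

Which bonds are gone, and which are new? C6-N10 and N9-C3 break. No two atoms that are unbonded on the left are bonded on the right.

Which of the remaining bonds change? N10-N9 becomes the triple bond of dinitrogen. C6-N2, C6-C5, C3-N1 and C3-C7, drawn single on the left, gain double-bond character in the pyridazine. N1-N2 and C5-C7, drawn double on the left, give up part of theirs.

The class is one in which one molecule becomes two; a reaction energy here is the product side's energy less the reactant side's, taken between the separate, relaxed molecules of the two sides; energies, geometries and harmonic frequencies alike come from B3LYP-D3(BJ)/def2-SVP, gas phase; 298.15 K, every species an ideal gas at 1 atm. For this step the calculation gives a reaction energy of -58.9 kcal/mol in electronic energy and of -73.1 kcal/mol in free energy: its correction is -14.2 kcal/mol. -13.4 kcal/mol is the entropy term by itself: splitting one molecule into two trades vibration for translation and rotation; the remaining -0.8 kcal/mol of the correction comes from zero-point energy and thermal enthalpy. For the 8,144 computed steps of whatever class in which one molecule becomes two, the largest with 24 non-hydrogen atoms, the median correction is -15.1 kcal/mol, four in five from -17.1 kcal/mol to -13.3 kcal/mol; without a class to go by, the estimate is the electronic reaction energy less 15.1 kcal/mol, give or take 2.0 kcal/mol. The margin is too narrow for some kinds of splitting, though, which take off about 18 kcal/mol. Among 44 counted steps of this class the median correction is -13.4 kcal/mol; -14.2 kcal/mol to -13.1 kcal/mol holds four in five; the step told here stands at the lower end of that range. For a further step of the class: take 13.4 kcal/mol off its electronic reaction energy to obtain the one in free energy; margin 0.8 kcal/mol (how far that range reaches from its median); what the margin covers is the correction's spread, not the error of a reaction energy. On this step, by the count of molecules alone, -58.9 kcal/mol less 15.1 kcal/mol gives -74.0 kcal/mol, 0.9 kcal/mol from the computed -73.1 kcal/mol: inside the count's margin of 2.0 kcal/mol. By the class's rule the estimate is -58.9 kcal/mol less 13.4 kcal/mol, or -72.3 kcal/mol: a gap of 0.8 kcal/mol to the computed -73.1 kcal/mol, inside that rule's margin of 0.8 kcal/mol; on this step the class's rule is the closer of the two.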